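Groups first, as drawn in `CN[C:9](=[O:8])[N:1](OC)[CH3:3]`: a urea, with C9 as the carbonyl carbon, double-bonded to O8. Besides O8, C9 carries a methylamino group, whose nitrogen bears one hydrogen, and N1. N1 bears no hydrogen: its two groups beyond C9 are the methyl carbon C3 and a methoxy group. O8 is a terminal oxygen, bonded to C9 alone. The whole step as drawn is `CN[C:9](=[O:8])[N:1](OC)[CH3:3]>>CN/[C:9]([O:8][CH3:3])=[N:1]\OC`.

A carbon-oxygen bond forms, a carbon-nitrogen bond breaks, a carbon-nitrogen single bond becomes a double bond and a carbon-oxygen double bond becomes a single bond: this step and the other members of its class, steps that start from one molecule, taken from two public data sets and computed anew, share this pattern of bonds. Of a structure only the changing bonds, and which of them have an atom in common, decide on membership; 10 non-hydrogen atoms is the largest member's size.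

Reactant and product are isomers, one molecule on each side, and neither carries a formal charge. The methyl carbon C3 is the atom that changes partner, from a nitrogen to an oxygen: C3-N1 breaks and C3-O8 forms. In the same step N1-C9 rises to a double bond and C9-O8 drops to a single bond. At the saddle point the reacting atoms form a ring of four atoms, the ring running C3, N1, C9, O8. The product `CN/[C:9](=[N:1]\OC)[O:8][CH3:3]` has a new methoxy group on C9, made of O8 and C3, and a new double bond from C9 to N1. C9 now bears that methoxy group, the methylamino group and N1, and N1 bears only C9 and its own methoxy group.

The two barriers are taken from the minimum at the reactant end of the path; one level serves throughout, B3LYP-D3(BJ)/def2-SVP, for geometries and harmonic frequencies too; free energies are for an ideal gas at 1 atm, 298.15 K; in this class one molecule passes through the saddle point. From electronic to Gibbs free energy a barrier adds three changes: zero-point energy, thermal enthalpy, and entropy times minus the temperature. -3.0 kcal/mol: that is the correction of this step, whose barrier is 75.2 kcal/mol in electronic energy and 72.2 kcal/mol in free energy. -0.8 kcal/mol is the entropy term by itself: translation and nearly all rotation of the single molecule carry through to the saddle point unchanged. 111 of this class's steps give a median correction of -2.3 kcal/mol; their middle four fifths span -3.1 kcal/mol to -1.1 kcal/mol; the step told here lies inside that range. With only the electronic barrier of a further step in hand: take off 2.3 kcal/mol, keep 1.2 kcal/mol as margin; at least four of five counted steps lay inside. Tried on this step: 75.2 kcal/mol with 2.3 kcal/mol taken off comes to 72.9 kcal/mol; the calculation gives 72.2 kcal/mol: 0.7 kcal/mol off, inside the margin.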